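Look at what is drawn on the board. One molecule is `COC(=O)C[N+:8](=[CH2:5])[O-:2]`. Its nitrogen N8 bears a positive formal charge and holds three things: a double bond to the bare methylene end C5, a single bond to O2, which bears a negative formal charge, and a methylene arm that ends in a methyl ester. The partner is `FC(F)(F)C(F)(F)[CH:3]=[CH2:7]`. Its double bond joins C3 and C7; C3 carries one hydrogen and the pentafluoroethyl group, and C7 is a bare methylene end.

What has to happen? C5 and O2 must each find one alkene carbon, and a ring of five atoms closes. Which carbon goes to which end? That is your fork. Here is one branch as drawn: `COC(=O)C[N+:8](=[CH2:5])[O-:2].FC(F)(F)C(F)(F)[CH:3]=[CH2:7]>>COC(=O)C[N:8]1[CH2:5][CH2:7][C@H:3](C(F)(F)C(F)(F)F)[O:2]1`. On this branch C5-C7 and O2-C3 form, and the substituted carbon ends up at oxygen. On the other branch C5-C3 and O2-C7 form, and the substituted carbon ends up at carbon, as in `COC(=O)C[N:8]1[CH2:5][C@H:3](C(F)(F)C(F)(F)F)[CH2:7][O:2]1`. On both branches C5-N8 drops to a single bond, and the link between C3 and C7 drops to a single bond too. Each branch comes as an exo and an endo path, with the pentafluoroethyl group as the reference group. The two paths of the oxygen branch end in `COC(=O)C[N:8]1[CH2:5][CH2:7][C@H:3](C(F)(F)C(F)(F)F)[O:2]1` and `COC(=O)C[N:8]1[CH2:5][CH2:7][C@@H:3](C(F)(F)C(F)(F)F)[O:2]1`, which are mirror images; the drawn configuration at C3 is arbitrary, and each path gives both. You now have four names: the exo and endo substituted carbon at oxygen paths, and the exo and endo substituted carbon at carbon paths.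

What would someone expect from the structures alone? The forecaster reasoned that the pentafluoroethyl group would not conjugate with the double bond. It thought that the group would mainly add size at C3. The forecaster expected that the compact oxygen end would bond to C3 and that C5 would attack the unencumbered C7. The forecaster argued that placing the group next to C5 would cost energy. The forecaster judged that exo should edge out endo on each branch by a small gap. The forecaster expected that both oxygen paths would have barriers below both carbon paths, with exo below endo in each pair.

Here the level is ωB97M-V/def2-TZVP//B3LYP-D3(BJ)/def2-SVP in the gas phase, energies are told in electronic energy and a barrier is measured from the separated molecules, save where something else is named. On the four barriers, the blind forecast that the barriers would rise in the order the exo substituted carbon at oxygen path, the endo substituted carbon at oxygen path, the exo substituted carbon at carbon path and the endo substituted carbon at carbon path does not hold: in rising order of the barrier in electronic energy above the separated molecules at ωB97M-V/def2-TZVP//B3LYP-D3(BJ)/def2-SVP in the gas phase: the endo substituted carbon at carbon path, 6.6 kcal/mol, and the exo substituted carbon at carbon path, 7.4 kcal/mol, about the same; the endo substituted carbon at oxygen path, 9.5 kcal/mol, and the exo substituted carbon at oxygen path, 9.7 kcal/mol, about the same.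

Stay with the pair that has the substituted carbon at carbon. The barrier in electronic energy above the separated molecules at ωB97M-V/def2-TZVP//B3LYP-D3(BJ)/def2-SVP in the gas phase of the endo substituted carbon at carbon path and that of the exo substituted carbon at carbon path lie 0.8 kcal/mol apart, which counts as about the same. The endo substituted carbon at carbon path and the exo substituted carbon at carbon path lie too close to name a winner. Now cross the fork: the barrier in electronic energy above the separated molecules at ωB97M-V/def2-TZVP//B3LYP-D3(BJ)/def2-SVP in the gas phase of the endo substituted carbon at carbon path lies 3.1 kcal/mol below that of the exo substituted carbon at oxygen path. Compare the two endo paths as well: the barrier in electronic energy above the separated molecules at ωB97M-V/def2-TZVP//B3LYP-D3(BJ)/def2-SVP in the gas phase of the endo substituted carbon at oxygen path lies 2.9 kcal/mol above that of the endo substituted carbon at carbon path.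

What do the transition states look like? For the words that come next, by bond order is meant the Wiberg bond order in the IAO basis, by charge the IAO charge, at B3LYP-D3(BJ)/def2-SVP. How far along is each one? The transition state is early in all four paths. Begin with the paths that put the substituted carbon at oxygen: on average the two forming bonds stand at 36% of their change in bond order at the transition state of the exo substituted carbon at oxygen path, and on average the two forming bonds stand at 36% of their change in bond order at the transition state of the endo substituted carbon at oxygen path. Then take the two that put it at carbon: on average the two forming bonds stand at 37% of their change in bond order at the transition state of the exo substituted carbon at carbon path, and on average the two forming bonds stand at 36% of their change in bond order at the transition state of the endo substituted carbon at carbon path. Take the two new bonds apart on those paths: O2-C7 and C5-C3 are about equally far along at the transition state of the exo substituted carbon at carbon path, and at the transition state of the endo substituted carbon at carbon path, O2-C7 and C5-C3 are about equally far along. And across all four paths, in rising order of the synchronicity at the transition state: the endo substituted carbon at oxygen path, 0.86, and the exo substituted carbon at oxygen path, 0.86, about the same; the endo substituted carbon at carbon path, 0.96, and the exo substituted carbon at carbon path, 0.96, about the same.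

Now read the charges on the alkene carbons, the two atoms where the branches part. On the oxygen branch, the exo path shows C7 with a charge of -0.30 e at the transition state of the exo substituted carbon at oxygen path and C3 with a charge of -0.15 e. Its endo partner shows C7 with a charge of -0.30 e at the transition state of the endo substituted carbon at oxygen path and C3 with a charge of -0.14 e. Cross to the carbon branch, where the exo path shows C3 with a charge of -0.25 e at the transition state of the exo substituted carbon at carbon path and C7 with a charge of -0.20 e. Its endo partner shows C3 with a charge of -0.25 e at the transition state of the endo substituted carbon at carbon path and C7 with a charge of -0.20 e.

What about the products at the end of each path? In rising order of the reaction energy in electronic energy between the separate, relaxed molecules of the two sides at ωB97M-V/def2-TZVP//B3LYP-D3(BJ)/def2-SVP in the gas phase: the endo substituted carbon at carbon path, -38.4 kcal/mol, and the exo substituted carbon at carbon path, -38.4 kcal/mol, and the exo substituted carbon at oxygen path, -37.5 kcal/mol, and the endo substituted carbon at oxygen path, -37.4 kcal/mol, about the same. The small gap between the mirror-image products of the oxygen paths can only come from the conformers computed.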